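`CC(C)C[C:4]([C-:2](C#N)[N+:9](C)=[CH2:7])=[O:8]>>CC(C)C[C:4]1=[C:2](C#N)[N:9](C)[CH2:7][O:8]1`

`C[N+:9](=[CH2:7])[C-:2](C#N)[CH:4]=[O:8]>>C[N:9]1[CH2:7][O:8][CH:4]=[C:2]1C#N`

One class holds both reactions shown: taken from left to right as drawn, either one is a ring closure of an acyl azomethine ylide to a 4-oxazoline.

Both members have the same five atoms at the centre of the drawing, C2, C4, C7, O8 and N9, and the same change of bonds among them. On the left-hand side stands an open chain. N9 carries the positive charge, a methyl group and a double bond to the methylene carbon C7. C2 carries the negative charge, a cyano group and single bonds to N9 and C4. C4 is a carbonyl carbon, double-bonded to O8. On the right-hand side stands a neutral five-membered ring with one oxygen and one nitrogen in it. The new bond is C7-O8, and it closes that ring. No bond is gone outright: N9-C7 drops to a single bond, C4-O8 drops to a single bond, and C2-C4 rises to a double bond. The one changed group sits on C4: an isobutyl group in the isobutyl member, a hydrogen atom in the hydrogen member. On the left-hand side it stands directly on C4, an atom whose bonds change, next to C2 and O8. On the right-hand side it stands on that same atom, now a ring member.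

The same structures, those optimised at B3LYP-D3(BJ)/def2-SVP, are used at both levels; a reaction energy is, for both members, the difference between the reactant and the product, each at its lowest located minimum, left-hand side subtracted from right-hand side; the reaction energies compared are electronic ones, for the gas phase; lower means further towards the negative; at 1.0 kcal/mol or less apart, two reaction energies are too close to call.

For the reaction energy at B3LYP-D3(BJ)/def2-SVP the calculation returns -3.4 kcal/mol for the isobutyl member and -0.3 kcal/mol for the hydrogen member; the isobutyl member's reaction energy is the lower of the two, by 3.1 kcal/mol.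

At B3LYP-D3(BJ)/def2-TZVP, -2.9 kcal/mol is computed as the reaction energy of the isobutyl member, 0.0 kcal/mol as that of the hydrogen member, so that the isobutyl member lies 2.9 kcal/mol lower.

Run the hydrogen member's reaction forwards and the isobutyl member's backwards, on paper: the energy of that exchange is the hydrogen member's reaction energy less the isobutyl member's.

The shifts from B3LYP-D3(BJ)/def2-SVP to B3LYP-D3(BJ)/def2-TZVP are +0.5 kcal/mol (the isobutyl member) and +0.3 kcal/mol (the hydrogen member); the difference reads +3.1 kcal/mol at B3LYP-D3(BJ)/def2-SVP and +2.9 kcal/mol at B3LYP-D3(BJ)/def2-TZVP and so changes by 0.2 kcal/mol.

The count for this class covers 30 pairs built from 33 reactions: the median shift of a reaction energy is 0.3 kcal/mol in size, the median change of a difference 0.2 kcal/mol; eight in ten differences change by 0.5 kcal/mol or less; of 23 pairs with a lower member at B3LYP-D3(BJ)/def2-SVP, that member is still the lower at B3LYP-D3(BJ)/def2-TZVP in 22, the other one in none, and the call is too close in 1; this pair is one of the pairs counted for the class.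

On a further pair from this class, no correction is applied: the difference at B3LYP-D3(BJ)/def2-SVP is taken over at B3LYP-D3(BJ)/def2-TZVP, and eight times out of ten that misses by 0.5 kcal/mol or less; of the 23 ranked pairs the ranking survives in 22; a difference changes by 0.2 kcal/mol in the median, a reaction energy on its own shifts by 0.3 kcal/mol: more, though not twice as much; what is measured is the change of level, not the error of either level.

In this pair the difference changes by 0.2 kcal/mol, within the rule's 0.5 kcal/mol; the isobutyl member stays the lower member, at B3LYP-D3(BJ)/def2-SVP and at B3LYP-D3(BJ)/def2-TZVP.

How often such an estimate holds was counted on some computed cases of the class; for further cases it may hold less often.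

The reaction energies are better taken from ωB97M-V/def2-TZVP, which on the same geometries gives -9.8 kcal/mol for the isobutyl member and -7.3 kcal/mol for the hydrogen member.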